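On seeing the structures, the forecaster thought first of the fluorinated ring on the azide. You have the same structures in front of you: `Fc1c(F)c(F)c([N:5]=[N+:3]=[N-:1])c(F)c1F.O=C1C[C:6](=[CH2:4])C(=O)O1>>O=C1C[C@@:6]2(C(=O)O1)[N:5](c1c(F)c(F)c(F)c(F)c1F)[N:3]=[N:1][CH2:4]2`. The step drawn here, read from left to right, is a 1,3-dipolar cycloaddition of an azide to an alkene. To keep the names straight, partner A is `[N-:1]=[N+:3]=[N:5]c1c(F)c(F)c(F)c(F)c1F`, which bears N1, N3 and N5, and partner B is `[CH2:4]=[C:6]1CC(=O)OC1=O`, which bears C4 and C6. Now read the drawing with me. N5 carries the pentafluorophenyl group and N1 is the terminal nitrogen of the chain. C4 is the methylene end of the double bond, and C6, its other end, belongs to the five-membered ring of the anhydride. Two bonds form, N1-C4 and N5-C6, and a new five-membered ring closes through N1, N3, N5, C6 and C4.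

What would that fluorinated ring do? The forecaster reasoned that it would pull electron density out of the azide. The azide should then react chiefly through its lowest unoccupied orbital, and the largest lobe of that orbital was expected on N1. What about the alkene? The forecaster argued that conjugation with the adjacent carbonyl group through C6 would put the larger coefficient of the highest occupied orbital on C4. From that pairing you would expect N1 to reach for C4, and you would expect N1-C4 to be noticeably shorter than N5-C6 at the transition state.

How high should the barrier be? The forecaster judged both partners to be electron poor, and it concluded that the orbital match would be mediocre. It reasoned that conjugation in the alkene and the distortion needed to bend the azide would raise the cost. And the look of the transition state? The forecaster pictured both forming bonds still long and the azide only partly bent. It concluded that the transition state would be about midway along, neither early nor late.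

Now let us turn to the calculation. Start with the shape of the path. The path has a single stage. At its top, the optimised structure has a single imaginary frequency of 428i cm-1. How close have the reacting atoms come there? Take the terminal nitrogen and the methylene carbon: the structure has an N1-C4 distance of 1.94 Å at the transition state. The forecast of 2.12 Å for N1-C4 came out 0.18 Å too long. Now cross to the other end of the azide, where the structure has an N5-C6 distance of 2.23 Å. The forecast of 2.35 Å for N5-C6 came out 0.12 Å too long, which counts as a hit. For scale, the path ends with an N1-C4 distance of 1.47 Å at the product end of the path and an N5-C6 distance of 1.48 Å.

Next, note that the bond orders are of Wiberg's kind, in the IAO basis and the charges are IAO charges, at B3LYP-D3(BJ)/def2-SVP. How far have the forming bonds come? The saddle point has an N1-C4 bond order of 0.48 at the transition state and an N5-C6 bond order of 0.27. Inside the partners you find an N5-N3 bond order of 1.37, an N1-N3 bond order of 2.07 and a C6-C4 bond order of 1.42. Put the forming bonds on a scale from start to finish: N1-C4 stands at 48% of its change in bond order, and N5-C6 stands at 28% of its change in bond order. N1-C4 is further along than N5-C6 at the transition state, and the structure has a synchronicity of 0.74 at the transition state. The two forming bonds have made 38% of their change in bond order on average at the transition state. The blind forecast that the transition state would be central does not hold: the transition state is early.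

What does all of this cost? Here is the footing for the energies: unless something else is named, barriers are counted from the separated molecules and given in electronic energy, in the gas phase, at ωB97M-V/def2-TZVP//B3LYP-D3(BJ)/def2-SVP. Over the whole step, the calculation arrives at a reaction energy that comes to -26.0 kcal/mol in electronic energy between the separate, relaxed molecules of the two sides at ωB97M-V/def2-TZVP//B3LYP-D3(BJ)/def2-SVP in the gas phase. Now look at the price of bending each partner into shape. The electronic distortion energy of partner B at B3LYP-D3(BJ)/def2-SVP in the gas phase, 8.6 kcal/mol, is smaller than that of partner A, 23.6 kcal/mol. Against that stands an electronic interaction energy of -24.8 kcal/mol between the two distorted partners at the transition state at B3LYP-D3(BJ)/def2-SVP in the gas phase. The 23.6 kcal/mol of electronic energy to distort partner A, the 8.6 kcal/mol of electronic energy to distort partner B and the electronic interaction energy of -24.8 kcal/mol between them add up to the barrier of 7.4 kcal/mol in electronic energy above the separated molecules at B3LYP-D3(BJ)/def2-SVP in the gas phase. And the height of the step at the better footing? The top of the path stands at a 14.4 kcal/mol barrier in electronic energy above the separated molecules at ωB97M-V/def2-TZVP//B3LYP-D3(BJ)/def2-SVP in the gas phase. The blind forecast of 19.0 kcal/mol for the barrier in electronic energy above the separated molecules at ωB97M-V/def2-TZVP//B3LYP-D3(BJ)/def2-SVP in the gas phase came out 4.6 kcal/mol too high.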